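As drawn, `[CH:2]#[N+:7][CH2-:6].C1C[CH:4]=[CH:1]O1>>C1C[C@@H:4]2[CH:2]=[N:7][CH2:6][C@@H:1]2O1` sets the two ends of a three-atom chain, C2 and C6 on either side of N7, against C4 and C1 of the ring double bond. Two bonds form, C2-C4 and C6-C1, while C4-C1 drops to a single bond and C2-N7 drops from a triple to a double bond. The product `[CH:2]1=[N:7][CH2:6][C@@H:1]2OCC[C@H:4]12` has two fused five-membered rings. The one change sits on C2: the hydrogen member has hydrogen there, in `[CH:2]#[N+:7][CH2-:6]`, and the methyl member has a methyl group, in `[CH2-:6][N+:7]#[C:2]C`. C2 is itself an atom that gains a bond, the new bond to C4. C6 is a methylene end, and C1 is the ring carbon that bears the oxygen. The partner `C1=COCC1` is the same in both members.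

From these structures the forecaster reasoned that a methyl group on C2 would get in the way of the approach to C4. The forecaster argued that the methyl group would push up the empty orbital of the dipole and weaken its contact with the filled orbital of the ring double bond. The methyl group should also stabilize the carbon end in the reactant, which would leave more of a hill to climb. The forecaster concluded that the hydrogen member would have the lower barrier, and it guessed a figure for the gap.

Unless something else is named, barriers are counted from the separated molecules and given in electronic energy, in the gas phase, at ωB97M-V/def2-TZVP//B3LYP-D3(BJ)/def2-SVP. The blind forecast that the hydrogen member would have the lower barrier does not hold: the barrier in electronic energy above the separated molecules at ωB97M-V/def2-TZVP//B3LYP-D3(BJ)/def2-SVP in the gas phase for the methyl member, 9.5 kcal/mol, is lower than that for the hydrogen member, 10.7 kcal/mol. On the size of the separation, the blind forecast of 2.5 kcal/mol for the gap by which the hydrogen member would lie below the other, both barriers taken in electronic energy above the separated molecules at ωB97M-V/def2-TZVP//B3LYP-D3(BJ)/def2-SVP in the gas phase, came out 3.7 kcal/mol too large. In the calculation, the barrier in electronic energy above the separated molecules at ωB97M-V/def2-TZVP//B3LYP-D3(BJ)/def2-SVP in the gas phase of the methyl member lies 1.2 kcal/mol below that of the hydrogen member.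

What do the two saddle points look like? By bond order is meant the Wiberg bond order in the IAO basis, by charge the IAO charge, at B3LYP-D3(BJ)/def2-SVP. The question starts at the changed atom, with C2-C4 and its companion C6-C1. C6-C1 and C2-C4 are about equally far along at the transition state of the hydrogen member, and at the transition state of the methyl member, C6-C1 and C2-C4 are about equally far along. For the place on the path, the transition state is early in both members. At C2, which carries the changed group, the charge on C2 at the transition state of the methyl member, 0.05 e, is more positive than that at the transition state of the hydrogen member, -0.13 e. The methylene end shows -0.25 e on C6 at the transition state of the hydrogen member, beside -0.27 e on C6 at the transition state of the methyl member. Across the remaining measures at the saddle point, the two members are about the same in the mean share of their change in bond order that the two forming bonds have made, the charge on C4, the charge on C1 and the synchronicity, all at the transition state.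

Where the step ends, the reaction energy in electronic energy between the separate, relaxed molecules of the two sides at ωB97M-V/def2-TZVP//B3LYP-D3(BJ)/def2-SVP in the gas phase for the hydrogen member, -76.8 kcal/mol, is higher than that for the methyl member, -78.8 kcal/mol. Finally, the barrier in electronic energy above the separated molecules at B3LYP-D3(BJ)/def2-SVP in the gas phase for the methyl member, 6.1 kcal/mol, is lower than that for the hydrogen member, 7.5 kcal/mol.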